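`COc1ccc([C:8]2=[CH:3][C@@H:6]3[O:10][C:4](=O)[C@@:9]2(F)[CH:1]=[CH:7]3)cc1>>O=[C:4]=[O:10].COc1ccc(-[c:8]2[c:9](F)[cH:1][cH:7][cH:6][cH:3]2)cc1`

`O=[N+]([O-])c1ccc([C:8]2=[CH:3][C@H:6]3[O:10][C:4](=O)[C@:9]2(F)[CH:1]=[CH:7]3)cc1>>O=[C:4]=[O:10].O=[N+]([O-])c1ccc(-[c:8]2[c:9](F)[cH:1][cH:7][cH:6][cH:3]2)cc1`

The two reactions drawn here belong to one class: read from left to right, each is a retro-Diels-Alder loss of carbon dioxide from the bicyclic adduct of a 2-pyrone and an alkyne.

Both members share one bicyclic skeleton. A six-membered carbocycle runs through C1, C7, C6, C3, C8 and C9, with double bonds at C1-C7 and C8-C3. The bridgehead carbons C6 and C9 are spanned by a lactone bridge, in which C4 carries the carbonyl oxygen and O10 is the ring oxygen. C9 bears a fluorine atom and C6 a hydrogen atom. In both members the same two bonds break, C9-C4 and C6-O10, and no bond forms between atoms that were apart. The bridge leaves as carbon dioxide, in which O10-C4 rises to a double bond. The six ring carbons remain and make up a benzene ring, which takes in C1-C7 and C8-C3 along with C9-C1, C9-C8, C7-C6 and C6-C3. The one change between the reactions is the group on C8: a 4-methoxyphenyl group in the 4-methoxyphenyl member, a 4-nitrophenyl group in the 4-nitrophenyl member. Neither bond that breaks ends at C8; this atom stands next to C9, the bridgehead at which C9-C4 breaks. The methoxy and nitro groups sit at the para position of the aryl ring, further off from the reacting atoms. The second product of each member is a benzene ring with fluorine on C9 and the aryl group on the adjacent C8.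

Either member's barrier starts from the reactant at its lowest located minimum; one set of geometries, from B3LYP-D3(BJ)/def2-SVP, serves both kinds of energy, and the harmonic frequencies come from there too; which barrier is the lower is said only for gaps over 1.0 kcal/mol; the numbers compared are barriers at B3LYP-D3(BJ)/def2-SVP in the gas phase; for the free energies every molecule counts as an ideal gas at 1 atm and 298.15 K.

In electronic energy, the 4-methoxyphenyl member has a barrier of 11.8 kcal/mol and the 4-nitrophenyl member one of 14.0 kcal/mol, a gap of 2.2 kcal/mol with the 4-methoxyphenyl member as the lower.

In free energy the barrier is 10.2 kcal/mol for the 4-methoxyphenyl member and 12.2 kcal/mol for the 4-nitrophenyl member: the two lie 2.0 kcal/mol apart, and the 4-methoxyphenyl member has the lower barrier.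

The 4-methoxyphenyl member's barrier moves by -1.6 kcal/mol from electronic energy to free energy, the 4-nitrophenyl member's by -1.8 kcal/mol; with its sign, as the 4-nitrophenyl member's barrier less the 4-methoxyphenyl member's, the gap reads +2.2 kcal/mol and then +2.0 kcal/mol: a move of 0.2 kcal/mol.

Among 329 counted pairs that 247 reactions of the class form, a barrier's move has a median size of 1.9 kcal/mol, a gap's move one of 0.2 kcal/mol, and eight of ten gaps move by no more than 0.4 kcal/mol; the order that is called in electronic energy, in 129 pairs, stands in free energy in 103, is turned round in none and is too close to call in 26; the class's count takes in this pair too.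

When a further pair of the class is taken up, take the gap in electronic energy as the estimate of the gap in free energy, usually to within 0.4 kcal/mol; a single barrier is another matter: its median move, 1.9 kcal/mol, is at least twice the gap's, 0.2 kcal/mol; the 0.4 kcal/mol comes from the spread of the gaps' moves and says nothing of the error of the harmonic treatment.

With 0.2 kcal/mol, the move of this pair's gap lies within the allowance of 0.4 kcal/mol; the order of the two holds, with the 4-methoxyphenyl member the lower in electronic energy as in free energy.

How often such an estimate holds was counted on some computed cases of the class; for further cases it may hold less often.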